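The question is which bonds change in the step `C(COc1ccc(cc1)C(F)(F)F)CNc1c([c:2]([O-:1])nc(N)n1)N=O.c1(ccc(F)cc1)[CH2:4][Br:5]>>N(c1nc(N)n[c:2](c1N=O)[O:1][CH2:4]c1ccc(F)cc1)CCCOc1ccc(cc1)C(F)(F)F.[Br-:5]`, what the transition state looks like, and how high the barrier is. O1 carries the negative charge of the substrate and sits on the ring carbon C2. One neighbour of C2 is a ring nitrogen; the other is a ring carbon that bears the nitroso group. In the fluorobenzyl bromide, C4 is a methylene carbon that carries Br5 and a benzene ring with a fluorine on it. As drawn, the step is an SN2 attack on an alkyl halide by an aryloxide. One bond forms, O1-C4, and one breaks, C4-Br5; in the product O1 links C2 to C4, and bromide stands alone. The calculation finds a C4-Br5 distance of 1.98 Å at the path's reactant end and O1-C4 measuring 1.45 Å in the path's last minimum.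

What does the transition state look like: how far apart are O1 and C4, how far apart are C4 and Br5, and how much bonding does each pair keep or gain? Does C2-O1 change as well? Which partner gives up charge? In what follows, charges and Wiberg bond orders stem from GFN2-xTB. The optimised structure shows an O1-C4 separation of 2.04 Å and C4-Br5 at 2.49 Å in the transition state. The same two bonds carry a bond order of 0.29 for O1-C4 and a bond order of 0.49 for C4-Br5. On the ring side, the computed value is a bond order of 1.48 for C2-O1. Between the partners, the substrate has given up charge at the transition state, and the fluorobenzyl bromide has taken up charge at the saddle point.

How high, finally, is the barrier? The neural network potential OrbMol v2 gave both geometries and energies. For the energies, counting starts at the two partners' complex, with gas-phase electronic energy, save where noted. The computed step has a barrier of 17.2 kcal/mol. The barrier belongs to a single initial conformer. The potential was trained to match ωB97M-V with def2-TZVPD.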